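In `O=[C:1]=[CH:9]C(F)(F)F` the carbon C1 bears the carbonyl oxygen and is doubly bonded to C9, and C9 bears one hydrogen and the trifluoromethyl group. In `[CH:4]1=[CH:2]OCCC1` the double bond C4-C2 lies inside a six-membered ring. C2 is joined to the ring oxygen, C4 to a methylene group.

The product is `O=[C:1]1[C@H:4]2CCCO[C@H:2]2[C@H:9]1C(F)(F)F`. C9-C2 forms and C1-C4 forms, so a four-membered ring is closed and shares an edge with the ring that holds the oxygen. C9-C1 drops to a single bond, and C4-C2 drops to a single bond as well.

How high is the saddle point of this step, and what does that height mean once the way of counting is changed? A convention has to come before any value: barriers are counted from the separated molecules; unless something else is named they are given in electronic energy, in the gas phase, at ωB97M-V/def2-TZVP//B3LYP-D3(BJ)/def2-SVP.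

Under that convention the calculation gives a barrier in electronic energy above the separated molecules at ωB97M-V/def2-TZVP//B3LYP-D3(BJ)/def2-SVP in the gas phase that comes to 13.4 kcal/mol.

What does the zero-point energy do to it? With that term included the step shows a barrier in electronic energy with zero-point energy above the separated molecules at ωB97M-V/def2-TZVP//B3LYP-D3(BJ)/def2-SVP in the gas phase that comes to 15.7 kcal/mol.

What of the enthalpy? Here the thermal terms lead to a barrier in enthalpy above the separated molecules at ωB97M-V/def2-TZVP//B3LYP-D3(BJ)/def2-SVP in the gas phase that comes to 14.8 kcal/mol.

What does the free energy look like? The harmonic treatment yields a barrier in free energy (harmonic, 1 atm) above the separated molecules at ωB97M-V/def2-TZVP//B3LYP-D3(BJ)/def2-SVP in the gas phase that comes to 29.4 kcal/mol. As a shift, going from electronic energy to free energy (harmonic, 1 atm) at B3LYP-D3(BJ)/def2-SVP in the gas phase raises the barrier, counted from the separated molecules, by 16.0 kcal/mol.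

Does the handling of the low modes matter? Treated the other way, the same saddle point has a barrier in free energy (low modes after Grimme, 1 atm) above the separated molecules at ωB97M-V/def2-TZVP//B3LYP-D3(BJ)/def2-SVP in the gas phase that comes to 29.7 kcal/mol.

The standard state of a free energy for dissolved species is the reference concentration of one mole per litre at which every species is taken to be present, in place of the reference pressure used for a gas. Which value belongs to it? With the low modes handled in the same way, the result is a barrier in free energy (low modes after Grimme, 1 M) above the separated molecules at ωB97M-V/def2-TZVP//B3LYP-D3(BJ)/def2-SVP in the gas phase that comes to 27.9 kcal/mol.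

What do other levels of theory give for the same structures? Side by side, on the geometries optimised at B3LYP-D3(BJ)/def2-SVP, the saddle point's and those of the minima on both sides, the barrier in electronic energy above the separated molecules in the gas phase comes to 8.1 kcal/mol at B3LYP-D3(BJ)/def2-SVP, 11.3 kcal/mol at M06-2X/6-31G(d), 4.8 kcal/mol at PBE0-D3(BJ)/def2-SVP, 8.0 kcal/mol at PBE0-D3(BJ)/def2-TZVP and 13.4 kcal/mol at ωB97M-V/def2-TZVP.

How does each stand against the level of the geometry itself? For one of them, in electronic energy in the gas phase, the change from B3LYP-D3(BJ)/def2-SVP to M06-2X/6-31G(d)//B3LYP-D3(BJ)/def2-SVP raises the barrier, counted from the separated molecules, by 3.2 kcal/mol. For another, in electronic energy in the gas phase, the change from B3LYP-D3(BJ)/def2-SVP to PBE0-D3(BJ)/def2-SVP//B3LYP-D3(BJ)/def2-SVP lowers the barrier, counted from the separated molecules, by 3.2 kcal/mol. For the third, in electronic energy in the gas phase, the change from B3LYP-D3(BJ)/def2-SVP to PBE0-D3(BJ)/def2-TZVP//B3LYP-D3(BJ)/def2-SVP moves the barrier, counted from the separated molecules, by 0.1 kcal/mol, which counts as about the same.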